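On seeing the two structures, the forecaster pictured a single event in which carbon dioxide slips into the bond between the methyl carbon and the amidine carbon. The drawn reaction is `[H]/N=[C:4](/N)[CH3:7].O=[C:1]=[O:8]>>[H]/N=[C:4](/N)[O:8][C:1](=O)[CH3:7]`, and partner A is `[H]/N=[C:4](\[CH3:7])N`, which bears C4 and C7, and partner B is `O=[C:1]=[O:8]`, which bears C1 and O8. Read off the drawing, C7-C1 forms, C4-O8 forms and C7-C4 breaks, and the four reacting atoms close a ring of four atoms at the transition state.

The forecaster reasoned that the two nitrogen atoms on C4 would steady the positive character left there when the methyl group departs. It reasoned that C1 should take up the methyl group readily, and that O8 should be only a middling partner for C4. The forecaster argued that a saturated methyl carbon would have nothing to bridge two centres with, so that the shift should cost a great deal of energy. It also thought that nothing else in the molecule would ease the passage, and it expected the trade of bonds to pay back only a small amount. From all this the forecaster concluded that the barrier should be very high. On geometry, the forecaster pictured the methyl carbon roughly midway between its old and its new neighbour, with the partial bond to C1 expected to be long. It expected the contact from O8 to C4 to be the tighter one, since the oxygen should reach C4 easily. With all three bonds thought to be about equally changed, the forecaster expected a central transition state.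

Now to the optimised saddle point, beginning with the methyl group's new bond. The structure has C7-C1 measuring 1.95 Å at the transition state, against C7-C1 measuring 1.51 Å at the product end of the path. The blind forecast of 2.15 Å for C7-C1 at the transition state was 0.20 Å too long. The oxygen end of the ring comes next, where the calculation finds C4-O8 measuring 2.11 Å, to be set beside C4-O8 measuring 1.39 Å at the product end of the path. For this contact, the blind forecast of 1.90 Å for C4-O8 at the transition state was 0.21 Å too short. The departing bond shows C7-C4 measuring 2.19 Å, having started with C7-C4 measuring 1.51 Å at the reactant end of the path.

How far has each bond come? A word on terms: by bond order is meant the Wiberg bond order in the IAO basis, by charge the IAO charge, at B3LYP-D3(BJ)/def2-SVP. In those terms C7-C4 stands at 73% of its change in bond order at the transition state, and C7-C1 stands at 49% of its change in bond order. At the oxygen, C4-O8 stands at 17% of its change in bond order. The three bonds have thus changed less equally than the forecaster expected. Over the ring as a whole, on average the three forming and breaking bonds stand at 46% of their change in bond order. On where the saddle point lies, the blind forecast that the transition state would be central holds: this is a central transition state.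

What remains is the height of the climb. The convention for it: barriers are counted from the separated molecules; unless something else is named they are given in electronic energy, in the gas phase, at ωB97M-V/def2-TZVP//B3LYP-D3(BJ)/def2-SVP. The insertion comes out with a barrier of 98.2 kcal/mol in electronic energy above the separated molecules at ωB97M-V/def2-TZVP//B3LYP-D3(BJ)/def2-SVP in the gas phase. Set against that number, the blind forecast of 65.0 kcal/mol for the barrier in electronic energy above the separated molecules at ωB97M-V/def2-TZVP//B3LYP-D3(BJ)/def2-SVP in the gas phase was 33.2 kcal/mol too low.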